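`C[C:6](O)=[O:8].[H]/N=[CH:1]\C`

Student: How high is the barrier when the C1-H1 bond of the imine adds across the carbon-oxygen double bond of acetic acid, and how near did a forecast from the structures alone come?

The forecaster could see the drawn structures, the list of bonds that change, the method and the medium. It saw no energy, no distance and no bond order. The reactants are `C[C:6](O)=[O:8]` and `[H]/N=[CH:1]\C`, and the product is the single molecule `[H]/N=[C:1](\C)[C:6](C)(O)[OH:8]`. Set the drawings side by side. C6-C1 forms. O8-H1 forms. C1-H1 breaks. C6-O8 is drawn double in the acid and single in the product. C1, H1, O8 and C6 are the reacting atoms, and at the saddle point they make a ring of four atoms.

Now the reasoning. The forecaster pictured one four-centre addition in which C1 attacks C6 and H1 goes over to O8. It reasoned that a ring of four atoms should give poor orbital overlap. The forecaster judged the imine carbon to be only a weak nucleophile. It thought that the hydroxyl group of the acid would deactivate the carbonyl carbon toward addition by lone-pair donation. From these points the forecaster concluded that the barrier should be very high. For the geometry it expected the carbon-carbon contact to be partly made but long. The forecaster pictured the hydrogen roughly in the middle between C1 and O8. With both new bonds partly made and the carbonyl bond only partly given up, it expected a central transition state.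

Next, what the calculation gives, with the geometry before the energies. The saddle point shows lengths of 2.21 Å for C6-C1 and 1.20 Å for O8-H1 and 1.51 Å for C1-H1 at the transition state. By these lengths the hydrogen lies nearer to O8 than in the forecaster's picture, which had it roughly in the middle. A word on definitions comes before the bond orders: charges are IAO charges and bond orders are Wiberg bond orders in the IAO basis, at B3LYP-D3(BJ)/def2-SVP on the data set's geometries. In that scheme the four-atom ring has a C6-C1 bond order of 0.28 at the transition state, an O8-H1 bond order of 0.39 and a C1-H1 bond order of 0.30. The carbonyl bond shows a C6-O8 bond order of 1.15. On how far each bond has come: C6-C1 has made 30% of its change in bond order, and O8-H1 has made 45% of its change in bond order. For the breaking bond, C1-H1 has made 69% of its change in bond order. Over the set, the three forming and breaking bonds have made 48% of their change in bond order on average. The charges give H1 with a charge of 0.33 e and O8 with a charge of -0.60 e.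

For the energies a convention is needed: the level is B3LYP-D3/TZVP in the gas phase and the energies are given in electronic energy, unless something else is named; a barrier is counted from the separate reactants, each as the data set optimised it on its own. The RGD1 data set gives the energies, at B3LYP-D3/TZVP; ours, on the set's geometries, are the bond orders and charges, at B3LYP-D3(BJ)/def2-SVP; the set assigned the saddle point to this reaction with a trained classifier, and it reports no path followed from it at a DFT level. The calculation gives a barrier of 71.9 kcal/mol in electronic energy at B3LYP-D3/TZVP in the gas phase (above the separate reactants, each as the data set optimised it on its own). Between the two sides it gives a -5.4 kcal/mol reaction energy in electronic energy at B3LYP-D3/TZVP in the gas phase (between the molecules of the two sides, each as the data set optimised it on its own). For the way back it gives a reverse barrier in electronic energy at B3LYP-D3/TZVP in the gas phase (above the product as the data set optimised it on its own) that comes to 77.3 kcal/mol.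

Now the verdicts, item by item. On the barrier: the blind forecast of 57.0 kcal/mol for the barrier in electronic energy at B3LYP-D3/TZVP in the gas phase (above the separate reactants, each as the data set optimised it on its own) came out 14.9 kcal/mol too low. On the carbon-carbon distance: the blind forecast of 2.05 Å for C6-C1 at the transition state came out 0.16 Å too short. On the oxygen-hydrogen distance: the forecast of 1.35 Å for O8-H1 came out 0.15 Å too long, which counts as a hit. On the position of the saddle point: the blind forecast that the transition state would be central holds: the transition state is central.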